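Look at the groups around the labelled atoms in this reaction: `C[C@@:3]1(c2ccc(Br)cc2)[CH2:9][C:8](=O)[O:4]1>>C[C:3](c1ccc(Br)cc1)=[CH2:9].O=[C:8]=[O:4]`. The step drawn here, read from left to right, is a loss of carbon dioxide from a beta-lactone ([2+2] cycloreversion to an alkene).

What sits on C3? You can count four substituents: a methyl group, a para-bromophenyl group, the ring oxygen O4 and the ring methylene C9. C3 carries no hydrogen, and it is drawn with a defined configuration. What about C9? It is a plain methylene group with two hydrogens, bonded to C3 on one side and to C8 on the other. And C8? This is the carbonyl carbon of the lactone, with a double bond to an oxygen outside the ring and single bonds to C9 and O4. Walk round the ring as drawn and you pass C3, C9, C8 and O4, so it has four members. The bromine stands opposite C3 on the benzene ring, and none of the atoms of that benzene ring carries a label.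

Which bonds change? Two bonds of the ring break: C9-C8 and C3-O4. Both breaks run through the four-membered ring, on opposite sides of it, and the ring falls into two fragments. C9-C3 rises to a double bond, and O4-C8 rises to a double bond. On the right-hand side, C3 now bears the methyl group, the para-bromophenyl group and a double bond to the methylene carbon C9, so the defined configuration at C3 is gone. C8 now bears two double bonds to oxygen, one of them to O4, and stands free as carbon dioxide.

Gas phase, electronic energies, barriers from the reactant at its lowest located minimum; the geometries come from B3LYP-D3(BJ)/def2-SVP. From M06-2X/def2-TZVP to ωB97M-V/def2-TZVP this step's barrier goes from 37.5 kcal/mol to 37.5 kcal/mol: by 0.0 kcal/mol. That move has a median of -0.6 kcal/mol in its class (167 steps computed alike) and runs from -1.2 kcal/mol to 0.0 kcal/mol in eight of ten: this step lies at the upper edge of that span. In eight of ten or more of these steps the class's median, added to the barrier at M06-2X/def2-TZVP, gave the barrier at ωB97M-V/def2-TZVP to within 0.6 kcal/mol: on a next step of the class computed alike allow for that much. For this step too the sum came within the allowance: 36.9 kcal/mol, 0.6 kcal/mol from its barrier at ωB97M-V/def2-TZVP; with nothing added the two barriers lie 0.0 kcal/mol apart; this step is one of the 167 steps counted.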